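A: The part that moves is the link from a carbonyl carbon to its nitrogen, the axis of everything that follows. In `Cc1ccs[c:1]1[C:7]([NH:5][c:4]1c([C@H](C)CC(C)C)sc[cH:3]1)=[O:6]`, molecule A, that link is C7-N5; in `[O-][S@+]1Cc2nn(-c3cccc(Cl)c3)[c:9]([NH:11][C:8]([c:10]3ccccc3F)=[O:13])c2C1`, molecule B, it is C8-N11.

B: The step, each time, is a turn about the bond from carbon to nitrogen in an N-aryl amide.

A: Alike at that axis: each nitrogen holds a hydrogen and an aromatic ring carbon, and each carbonyl carbon holds an aromatic ring carbon as well.

B: The origin of both energies and geometries is OrbMol v2 (a neural network potential).

A: Now read the rings on each end.

B: These molecules differ in more than the groups beside the axis.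

A: In molecule A, C7 holds C1 of a thiophene, and the ring carbon beside C1 carries a methyl group. N5 holds C4 of a second thiophene; C4 has C3 on one side and, on the other, a ring carbon carrying a branched alkyl chain.

B: In molecule B, C8 holds C10 of a benzene ring with fluorine on the neighbouring carbon. N11 holds C9 of a pyrazole; the ring nitrogen beside C9 carries a chlorophenyl group, and the pyrazole is fused to a ring holding a sulfoxide.

A: Follow the oxygen through the turn. C4 and H5 of molecule A trade places: C4 is on the side of O6 in the form it leaves, H5 in the form it reaches.

B: At the transition state both groups on N5 of molecule A lean toward O6, one on each face of the carbonyl plane.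

A: The torsions give the turn. The torsion O6-C7-N5-H5 of molecule A reads 69° at the saddle, against about -175° in the form it leaves and about 0° in the form it reaches. The dihedral angle O6-C7-N5-C4 of molecule A goes from about 0° in the form it leaves to -59° at the saddle and to about -160° in the form it reaches.

B: Next come the bonds. C7-N5 of molecule A moves from 1.37 Å through 1.45 Å at the saddle point to 1.38 Å. C7-C1 of molecule A moves from 1.48 Å through 1.46 Å at the saddle point to 1.48 Å.

A: Then the shape at the nitrogen. The sum of the three bond angles at N5 of molecule A is 360° in the form it leaves, about 335° in the transition structure and 357° in the form it reaches.

B: N5-C4 of molecule A turns as well on the way. The departure from flat about N5-C4 of molecule A goes from about 40° in the form it leaves to about 25° at the saddle and to about 50° in the form it reaches.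

A: The second drawing runs through the same stages, with O13 as the marker. The side of O13 of molecule B is held by C9 in the form it leaves and by H11 in the form it reaches. At the transition state C8-N11 of molecule B comes to 1.45 Å; it is 1.37 Å in the form it leaves and 1.38 Å in the form it reaches.

B: The group joined through N11-C9 of molecule B turns as well. The group joined through C8-C10 of molecule B turns as well.

A: Now for the energies.

B: The scale is gas-phase electronic energy, from the starting minimum.

A: The computation yields a climb of 12.0 kcal/mol to the saddle point for molecule A and a barrier of 17.5 kcal/mol for molecule B.

B: A single starting conformer stands behind each barrier.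

A: The end minus the start of molecule A is 0.4 kcal/mol, too little to call one the lower. End minus start of molecule B is 0.6 kcal/mol, too little to call one the lower.

B: Each molecule has one computed transition state here, and others may exist.

A: Both profiles come from the same calculation.

B: The potential aims to copy ωB97M-V in def2-TZVPD.

A: Set the two barriers side by side.

B: Molecule B has the higher barrier, 5.5 kcal/mol above that of molecule A.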